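The ring of atoms in which the bonds change can be read from the reaction as drawn, `C[C:3](=[CH2:4])[C:9](F)=[CH2:2].COC(=O)OC[CH:1]=[O:7]>>COC(=O)OC[C@H:1]1[CH2:2][C:9](F)=[C:3](C)[CH2:4][O:7]1`. The step drawn here, read from left to right, is a hetero-Diels-Alder reaction of a diene with a heterodienophile. By the labels, C2 and C4 are the two methylene ends of the carbon chain C2, C9, C3, C4; C9 carries the fluorine and C3 the methyl group. C1 and O7 are the carbon and oxygen of the aldehyde group in the partner, and C1 also bears the side chain that ends in the carbonate. Two bonds form, C2-C1 and C4-O7. C1-O7 drops to a single bond, as do C2-C9 and C3-C4, and C9-C3 rises to a double bond. The reacting atoms C1, C2, C9, C3, C4 and O7 form a ring of six atoms at the saddle point, in an endo shape.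

That saddle point and the minima on both sides were optimised at B3LYP-D3(BJ)/def2-SVP in the gas phase; every other level named here is a single point on those geometries. How high is the barrier at each level? How far does it differ from the value at the geometry's own level, and what becomes of the reaction energy? What follows is electronic energy at B3LYP-D3(BJ)/def2-SVP in the gas phase, with each barrier counted from the separated molecules, wherever nothing else is named.

Start with the change of basis set that also leaves out the dispersion term: from B3LYP-D3(BJ)/def2-SVP to B3LYP/6-31G(d)//B3LYP-D3(BJ)/def2-SVP the barrier, counted from the separated molecules, rises by 8.4 kcal/mol; both barriers are in electronic energy in the gas phase. For that term itself, with the basis set kept, at B3LYP-D3(BJ)/def2-SVP, in electronic energy, the D3(BJ) dispersion term lowers the barrier, counted from the separated molecules, by 8.9 kcal/mol. With the dispersion term kept and the basis set changed, from B3LYP-D3(BJ)/def2-SVP to B3LYP-D3(BJ)/def2-TZVP//B3LYP-D3(BJ)/def2-SVP the barrier, counted from the separated molecules, rises by 5.9 kcal/mol; both barriers are in electronic energy in the gas phase. Turning to another functional on the original basis set, from B3LYP-D3(BJ)/def2-SVP to PBE0-D3(BJ)/def2-SVP//B3LYP-D3(BJ)/def2-SVP the barrier, counted from the separated molecules, falls by 1.8 kcal/mol; both barriers are in electronic energy in the gas phase. For a third functional on that basis set, from B3LYP-D3(BJ)/def2-SVP to ωB97X-D/def2-SVP//B3LYP-D3(BJ)/def2-SVP the barrier, counted from the separated molecules, rises by 3.2 kcal/mol; both barriers are in electronic energy in the gas phase.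

Now the barriers themselves, in the same order of levels, behind the value at the geometry's own level. On the geometries optimised at B3LYP-D3(BJ)/def2-SVP, the saddle point's and those of the minima on both sides, the barrier in electronic energy above the separated molecules in the gas phase comes to 15.0 kcal/mol at B3LYP-D3(BJ)/def2-SVP, 23.4 kcal/mol at B3LYP/6-31G(d), 23.9 kcal/mol at B3LYP/def2-SVP, 20.9 kcal/mol at B3LYP-D3(BJ)/def2-TZVP, 13.2 kcal/mol at PBE0-D3(BJ)/def2-SVP and 18.2 kcal/mol at ωB97X-D/def2-SVP.

The reaction energies come next, for the product ring against the two starting molecules, in the same order. The step as drawn has a reaction energy that comes to -30.2 kcal/mol in electronic energy between the separate, relaxed molecules of the two sides at B3LYP-D3(BJ)/def2-SVP in the gas phase. Beside it stand a reaction energy that comes to -23.3 kcal/mol in electronic energy between the separate, relaxed molecules of the two sides at B3LYP/6-31G(d)//B3LYP-D3(BJ)/def2-SVP in the gas phase and a reaction energy that comes to -23.5 kcal/mol in electronic energy between the separate, relaxed molecules of the two sides at B3LYP/def2-SVP//B3LYP-D3(BJ)/def2-SVP in the gas phase. With the dispersion term kept and the basis set changed comes a reaction energy that comes to -22.6 kcal/mol in electronic energy between the separate, relaxed molecules of the two sides at B3LYP-D3(BJ)/def2-TZVP//B3LYP-D3(BJ)/def2-SVP in the gas phase. The two other functionals give a reaction energy that comes to -38.6 kcal/mol in electronic energy between the separate, relaxed molecules of the two sides at PBE0-D3(BJ)/def2-SVP//B3LYP-D3(BJ)/def2-SVP in the gas phase and a reaction energy that comes to -35.5 kcal/mol in electronic energy between the separate, relaxed molecules of the two sides at ωB97X-D/def2-SVP//B3LYP-D3(BJ)/def2-SVP in the gas phase.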